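The diene `C/[CH:2]=[CH:4]/[CH:8]=[CH:1]/Cl` carries one substituent at each end of its four-carbon chain: a chlorine atom on C1 and a methyl group on C2. The chain runs C1, C8, C4, C2, with its two double bonds at the ends and a single bond in the middle. The inner carbons C8 and C4 bear hydrogen alone, and C1 and C2 each bear one hydrogen beside their substituent. Each double bond is drawn trans. The other molecule, `C[N:3]=[O:9]`, is nitrosomethane: a methyl group sits on N3, and N3 is doubly bonded to O9, a terminal oxygen with no substituent. Of the four atoms that gain a new partner, three therefore carry a group: C1 its chlorine, C2 its methyl group and N3 its methyl group.

Two bonds form and link the two molecules: C1-N3 forms and C2-O9 forms. Within the chain, C8-C4 rises to a double bond, C1-C8 drops to a single bond, and C4-C2 drops to a single bond. In the nitroso unit, N3-O9 drops to a single bond.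

The product is `C[C@H:2]1[CH:4]=[CH:8][C@@H:1](Cl)[N:3](C)[O:9]1`, a six-membered ring of four carbons, one nitrogen and one oxygen, with the nitrogen and the oxygen adjacent. Its ring runs O9, N3, C1, C8, C4, C2 and back to O9, and its one double bond lies between C8 and C4. The chlorine stays on C1, which is now bonded to N3. The chain's methyl group stays on C2, which is now bonded to O9. The other methyl group stays on N3, in the ring. C1 and C2 are the two stereocentres of the product, and the structure is drawn with a defined configuration at each.

As drawn, this reaction is a hetero-Diels-Alder reaction of a diene with a heterodienophile; a card of that class is counted over 34 such reactions that we have computed ourselves, each with a path that joins its two ends; all of them are computed here along the path that takes the endo approach, form pairings other than those of a cyclopentadiene, a furan, butadiene, a 1-substituted open-chain diene or a 2-substituted open-chain diene with an aliphatic aldehyde, and have 7 to 9 non-hydrogen atoms in all. The level is ωB97M-V/def2-TZVP//B3LYP-D3(BJ)/def2-SVP in the gas phase, the energies are electronic, and a barrier counts from the separated molecules. On the card the middle eight tenths of the barriers run from 11.8 kcal/mol to 19.4 kcal/mol, around a median of 13.6 kcal/mol. With each member left out in turn, the median of the others misses its barrier by 2.8 kcal/mol on the mean and comes within two kcal/mol for 59% of them. For this reaction the estimate, the median of the other members, is 13.6 kcal/mol. Computed for this reaction itself, the barrier is 12.7 kcal/mol. This barrier lies inside the span in which eight of ten of the card's barriers lie. The estimate is 0.9 kcal/mol too high; this miss is smaller than the card's mean error, 2.8 kcal/mol. At the saddle point, C1-N3: between 1.66 Å and 1.97 Å in eight of ten of the card's reactions, 1.93 Å by the card's estimate, 1.93 Å in the calculation; C2-O9: between 2.06 Å and 2.64 Å in eight of ten of the card's reactions, 2.57 Å by the card's estimate, 2.50 Å in the calculation. The saddle point is early, judged by how far the bond changes have come.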